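Notes to self, on one saddle point and its many barriers. Start with the drawing: `[CH3:9][OH:8].C/[N:4]=[CH:6]/CC1OCCO1>>[CH2:9]=[O:8].C[NH:4][CH2:6]CC1OCCO1`. On the left, O8 carries H8, and C9 next to it carries H9 and two further hydrogens. In the imine, N4 bears a methyl group and is double-bonded to C6, which bears one hydrogen and a methylene group. That methylene group leads on to a five-membered ring with two oxygens. Reading across the arrow, the H9-C6 and H8-N4 bonds form, while H9-C9 and O8-H8 break. C9-O8 rises to a double bond and C6-N4 drops to a single bond. As drawn, from left to right, this step is an uncatalysed transfer of two hydrogens from an alcohol to an imine.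

How high is the climb to the saddle point? How far does that number move with the kind of energy, with the level of theory, with the solvent? Barriers are counted from the separated molecules; unless something else is named they are given in electronic energy, in the gas phase, at ωB97M-V/def2-TZVP//B3LYP-D3(BJ)/def2-SVP. In the calculation the step has a barrier of 29.3 kcal/mol in electronic energy above the separated molecules at ωB97M-V/def2-TZVP//B3LYP-D3(BJ)/def2-SVP in the gas phase.

Now the kinds of energy, one at a time. Zero-point energy is the opening stop, with a barrier of 28.1 kcal/mol in electronic energy with zero-point energy above the separated molecules at ωB97M-V/def2-TZVP//B3LYP-D3(BJ)/def2-SVP in the gas phase. The enthalpy of activation is the difference in enthalpy between the saddle point and the separated molecules: electronic energy plus the zero-point and thermal terms and the pressure-volume term. The next stop is a barrier of 27.0 kcal/mol in enthalpy above the separated molecules at ωB97M-V/def2-TZVP//B3LYP-D3(BJ)/def2-SVP in the gas phase. Free energy brings a barrier of 39.9 kcal/mol in free energy (harmonic, 1 atm) above the separated molecules at ωB97M-V/def2-TZVP//B3LYP-D3(BJ)/def2-SVP in the gas phase. Treating the low modes separately leads to a barrier of 40.3 kcal/mol in free energy (low modes after Grimme, 1 atm) above the separated molecules at ωB97M-V/def2-TZVP//B3LYP-D3(BJ)/def2-SVP in the gas phase. Switching the standard state gives a barrier of 38.0 kcal/mol in free energy (harmonic, 1 M) above the separated molecules at ωB97M-V/def2-TZVP//B3LYP-D3(BJ)/def2-SVP in the gas phase. With both switches in place the step stands at a barrier of 38.4 kcal/mol in free energy (low modes after Grimme, 1 M) above the separated molecules at ωB97M-V/def2-TZVP//B3LYP-D3(BJ)/def2-SVP in the gas phase.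

On to the level of theory: with the saddle point and the minima on both sides kept as optimised at B3LYP-D3(BJ)/def2-SVP, the barrier in electronic energy above the separated molecules in the gas phase comes to 18.8 kcal/mol at B3LYP-D3(BJ)/def2-SVP, 21.3 kcal/mol at B3LYP-D3(BJ)/6-31G(d), 29.3 kcal/mol at M06-2X/def2-TZVP, 27.5 kcal/mol at ωB97X-D/def2-TZVP and 29.3 kcal/mol at ωB97M-V/def2-TZVP. Taking each against the geometry's own level, going from B3LYP-D3(BJ)/def2-SVP to B3LYP-D3(BJ)/6-31G(d)//B3LYP-D3(BJ)/def2-SVP, in electronic energy in the gas phase, raises the barrier, counted from the separated molecules, by 2.5 kcal/mol. In the same way, going from B3LYP-D3(BJ)/def2-SVP to M06-2X/def2-TZVP//B3LYP-D3(BJ)/def2-SVP, in electronic energy in the gas phase, raises the barrier, counted from the separated molecules, by 10.5 kcal/mol. Lastly among these, going from B3LYP-D3(BJ)/def2-SVP to ωB97X-D/def2-TZVP//B3LYP-D3(BJ)/def2-SVP, in electronic energy in the gas phase, raises the barrier, counted from the separated molecules, by 8.7 kcal/mol.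

Solvent comes at the end of the list. For acetonitrile, going from the gas phase to a conductor-like polarizable continuum model of acetonitrile at B3LYP-D3(BJ)/def2-SVP, in electronic energy, raises the barrier, counted from the separated molecules, by 1.4 kcal/mol, and going from the gas phase to the SMD (solvation model based on density) continuum model of acetonitrile at B3LYP-D3(BJ)/def2-SVP, in electronic energy, moves the barrier, counted from the separated molecules, by 0.7 kcal/mol, which counts as about the same. For toluene, going from the gas phase to a conductor-like polarizable continuum model of toluene at B3LYP-D3(BJ)/def2-SVP, in electronic energy, moves the barrier, counted from the separated molecules, by 0.8 kcal/mol, which counts as about the same, and going from the gas phase to the SMD (solvation model based on density) continuum model of toluene at B3LYP-D3(BJ)/def2-SVP, in electronic energy, moves the barrier, counted from the separated molecules, by 0.1 kcal/mol, which counts as about the same.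

Where does the step lead? The path has a reaction energy of 6.5 kcal/mol in electronic energy between the minima at the two ends of the path at B3LYP-D3(BJ)/def2-SVP in the gas phase. It has a reaction energy of 5.7 kcal/mol in electronic energy between the minima at the two ends of the path at ωB97M-V/def2-TZVP//B3LYP-D3(BJ)/def2-SVP in the gas phase.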